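Bonds to make and break in `CC(C)C[C:4]([C-:6](C#N)[N+:2](C)=[CH2:3])=[O:9]>>CC(C)C[C:4]1=[C:6](C#N)[N:2](C)[CH2:3][O:9]1`: C3-O9 is the one new bond, and none breaks outright. As drawn, from left to right, this step is a ring closure of an acyl azomethine ylide to a 4-oxazoline. In the reactant, N2 carries the formal plus charge and C6 the formal minus charge. N2 bears a methyl group and is double-bonded to C3, a methylene end with no other substituent. C6 is bonded to N2 and C4 and bears the cyano group. C4 is the carbonyl carbon, double-bonded to O9 and bearing the isobutyl group. The open chain runs C3, N2, C6, C4, O9, so its two ends are the methylene carbon and the carbonyl oxygen. C3-O9 closes a five-membered ring from these five atoms. N2-C3 drops to a single bond, C4-O9 drops to a single bond, and C6-C4 rises to a double bond. The product has no formal charges: N2 is a neutral ring nitrogen, C3 is a ring methylene between N2 and O9, and the ring double bond carries the cyano group on C6 and the isobutyl group on C4. Both barriers are electronic energies in the gas phase, counted from the reactant at its lowest located minimum, on geometries from B3LYP-D3(BJ)/def2-SVP. 9.2 kcal/mol at B3LYP-D3(BJ)/def2-SVP, 7.3 kcal/mol at ωB97M-V/def2-TZVP: this step's barrier moves by -1.9 kcal/mol between the two. Of its class 55 steps are computed alike: for them that move has a median of -2.0 kcal/mol, and eight of ten lie between -2.6 kcal/mol and -0.7 kcal/mol: this step lies inside that span. Take what B3LYP-D3(BJ)/def2-SVP gives for the barrier of a next step computed alike, add the class's median, and the result estimates the ωB97M-V/def2-TZVP barrier within an allowance of 1.3 kcal/mol: among the steps counted the allowance covered eight of ten or more. Left as they are, this step's two barriers are 1.9 kcal/mol apart; with the median added the sum reads 7.2 kcal/mol and misses by 0.1 kcal/mol: within the allowance. This step is one of the 55 steps counted.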